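How high is the barrier for this step, and how close did a forecast from the drawings alone come?

Let us begin with what the forecaster had in front of it: the structures, the bonds that change, the level, the medium and the question asked. It had no number of the calculation. All its reasoning starts from this drawing: `C[C:5](=O)[O:9]/[CH:8]=[N:4]/C(F)F>>C[C:5](=O)[N:4](C(F)F)[CH:8]=[O:9]`.

Read it from left to right with me. On the left, C5 is the carbonyl carbon of an acetyl group and is bonded to O9. O9 is joined by a single bond to C8, which carries one hydrogen and is double-bonded to N4, and N4 carries the difluoromethyl group. On the right, N4 bears three groups: the acetyl group through C5, the difluoromethyl group and C8. C8 is now a formyl carbon double-bonded to O9. So N4-C5 forms and O9-C5 breaks, while C8-O9 rises to a double bond and C8-N4 drops to a single bond.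

The step drawn here, read from left to right, is a Mumm rearrangement.

Here is the forecaster's line of thought on the barrier. The forecaster reasoned that the difluoromethyl group on N4 would withdraw electron density and dampen the nitrogen lone pair, and that this should raise the barrier. It reasoned that the methyl group on C5 would slightly deactivate the carbonyl toward attack. The forecaster thought that the carbonyl forming at C8 should be a good sink that helps the leaving oxygen. The forecaster argued that the shift should be demanding because N4 must approach C5 from an awkward angle. Out of this the forecaster inferred one figure for the barrier.

The forecaster pictured a concerted shift with both changing bonds partly made at the transition state. It guessed a length for each of the two, with the breaking bond somewhat stretched. The forecaster judged that making and breaking should be roughly balanced, and that the transition state should therefore be central.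

Now we can turn to the calculation. What follows is free energy (harmonic, 1 M) at ωB97M-V/def2-TZVP on geometries from B3LYP-D3(BJ)/def2-SVP in the gas phase wherever nothing else is named, with each barrier counted from the minimum at the reactant end of the path. Compare the two ends of the path: the calculation finds a -13.3 kcal/mol reaction energy in free energy (harmonic, 1 M) between the minima at the two ends of the path at ωB97M-V/def2-TZVP//B3LYP-D3(BJ)/def2-SVP in the gas phase. Next comes the climb itself. The barrier in free energy (harmonic, 1 M) above the minimum at the reactant end of the path in the gas phase, always with the saddle point and the minima on both sides as optimised at B3LYP-D3(BJ)/def2-SVP, comes to 19.5 kcal/mol at B3LYP-D3(BJ)/def2-SVP, 24.8 kcal/mol at M06-2X/6-31G(d), 21.0 kcal/mol at ωB97X-D/6-311+G(d,p), 22.0 kcal/mol at ωB97X-D/def2-SVP and 21.2 kcal/mol at ωB97M-V/def2-TZVP. The blind forecast of 27.0 kcal/mol for the barrier in free energy (harmonic, 1 M) above the minimum at the reactant end of the path at ωB97M-V/def2-TZVP//B3LYP-D3(BJ)/def2-SVP in the gas phase came out 5.8 kcal/mol too high.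

Does a continuum of solvent move this barrier? Going from the gas phase to the SMD (solvation model based on density) continuum model of acetonitrile at B3LYP-D3(BJ)/def2-SVP, in electronic energy, moves the barrier, counted from the reactant at its lowest located minimum, by 0.4 kcal/mol, which counts as about the same. Going from the gas phase to the SMD (solvation model based on density) continuum model of toluene at B3LYP-D3(BJ)/def2-SVP, in electronic energy, lowers the barrier, counted from the reactant at its lowest located minimum, by 1.1 kcal/mol.

Now leave the energies and come to the geometry. The transition state is a saddle point with a single imaginary frequency of 334i cm-1.

Take the bond that forms. The optimised structures have N4-C5 measuring 1.43 Å at the product end of the path and N4-C5 measuring 1.94 Å at the transition state. The forecast of 1.85 Å for N4-C5 came out 0.09 Å too short, which counts as a hit.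

Now take the bond that breaks. Here the path runs through O9-C5 measuring 1.41 Å at the reactant end of the path and O9-C5 measuring 1.87 Å at the transition state. The forecast of 1.75 Å for O9-C5 came out 0.12 Å too short, which counts as a hit.

How far have the bonds come at the saddle point? Bond orders are Wiberg bond orders in the IAO basis and charges are IAO charges, at B3LYP-D3(BJ)/def2-SVP. The computed structure carries an N4-C5 bond order of 0.38 at the transition state and an O9-C5 bond order of 0.38. The two bonds at C8 stand at a C8-O9 bond order of 1.43 and a C8-N4 bond order of 1.49. N4-C5 has covered 37% of the way to its product bond order, and O9-C5 has covered 58% of the way to its product bond order. On average the two forming and breaking bonds stand at 48% of their change in bond order.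

On the look of the transition state, the blind forecast that the transition state would be central holds: this is a central transition state.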